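Look first at what sits on the reacting carbons, taking the methoxy member as the drawing to work from: `CO/[CH:8]=[CH:2]/[CH:9]=[CH2:3].O=C1C=CC(=O)[CH:4]=[C:6]1Br>>CO[C@@H:8]1[CH:2]=[CH:9][CH2:3][C@@H:4]2C(=O)C=CC(=O)[C@:6]12Br`. The quinone is the same in all four members: `O=C1C=CC(=O)[C:6](Br)=[CH:4]1`. It is a six-membered ring with two carbonyl groups. On the double bond that reacts, C6 carries a bromine and C4 carries a hydrogen, and each of these two carbons sits directly next to a carbonyl carbon. The ring's other double bond is drawn unchanged in the adduct.

The diene is a chain of four carbons: C8, C2, C9 and C3. C3 is a bare methylene end, and C8 carries one hydrogen and the group that varies. The four dienes are `[CH2:3]=[CH:9]/[CH:2]=[CH:8]/OC` with the methoxy group, `[CH2:3]=[CH:9]/[CH:2]=[CH:8]/C` with the methyl group, `[CH2:3]=[CH:9]/[CH:2]=[CH:8]/F` with the fluoro group and `[CH2:3]=[CH:9]/[CH:2]=[CH:8]/Br` with the bromo group. Sorted as drawn, the methoxy member joins its group to C8 through oxygen, the methyl member through carbon, and the fluoro and bromo members put a halogen straight on that carbon. In the bromo member both starting molecules carry bromine.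

The bond changes can be read from the drawing. In every member C3-C4 forms and C8-C6 forms, two new bonds that close a new six-membered ring. C3-C9 drops to a single bond, C2-C8 drops to a single bond, C4-C6 drops to a single bond, and C9-C2 rises to a double bond. The varied group sits on a reacting atom itself. In the adduct C8 is bonded to C6, and the varied group and the quinone's bromine end up on neighbouring carbons.

What would a chemist guess before any calculation? The forecaster reasoned that the barrier would depend mainly on how well the group on C8 helps the diene give electrons to the quinone. The forecaster reasoned that the methoxy group would give the lowest barrier because its lone pairs would make it the best donor. The forecaster expected that the methyl group would come next as a small and weaker donor. The forecaster argued that both halogens would withdraw electrons by induction and would raise the barrier above that of the methyl member. The forecaster judged that bromine would withdraw less than fluorine because it would be less electronegative and more polarisable. The forecaster expected that fluorine would have the highest barrier because it would withdraw most strongly and offer little to make up for that.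

Now for the numbers. What follows is electronic energy at ωB97M-V/def2-TZVP on geometries from B3LYP-D3(BJ)/def2-SVP in the gas phase wherever nothing else is named, with each barrier counted from the separated molecules. The barriers come first. The blind forecast that the barriers would rise in the order the methoxy member, the methyl member, the bromo member and the fluoro member holds as far as the calculation tells them apart: in rising order of the barrier in electronic energy above the separated molecules at ωB97M-V/def2-TZVP//B3LYP-D3(BJ)/def2-SVP in the gas phase: the methoxy member, 7.7 kcal/mol; the methyl member, 10.7 kcal/mol; the bromo member, 13.8 kcal/mol, and the fluoro member, 13.8 kcal/mol, about the same. The four dienes span a range of 6.1 kcal/mol between the lowest and the highest value of the barrier in electronic energy above the separated molecules at ωB97M-V/def2-TZVP//B3LYP-D3(BJ)/def2-SVP in the gas phase in the series.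

Next, the transition states themselves. Bond orders are Wiberg bond orders in the IAO basis and charges are IAO charges, at B3LYP-D3(BJ)/def2-SVP. Where does each transition state sit between the starting molecules and the adduct? The transition state is early in all four members. Set the methoxy member beside the fluoro member: the two forming bonds have made 29% of their change in bond order on average at the transition state of the methoxy member, while the two forming bonds have made 34% of their change in bond order on average at the transition state of the fluoro member.

Which of the two new bonds has come further in each member? At the transition state of the methoxy member, C8-C6 is less advanced than C3-C4, and at the transition state of the methyl member, C3-C4 is further along than C8-C6. The two halogen members are next: at the transition state of the fluoro member, C3-C4 is further along than C8-C6, and at the transition state of the bromo member, C3-C4 is further along than C8-C6. How evenly do the two bonds change? Across the optimised structures, in rising order of the synchronicity at the transition state: the methoxy member, 0.40; the methyl member, 0.48, and the bromo member, 0.52, about the same; the fluoro member, 0.59.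

The group stands on C8. The next thing to ask about is the charge on that carbon at the transition state. In rising order of the charge on C8 at the transition state: the bromo member, -0.19 e; the methyl member, -0.05 e; the methoxy member, 0.14 e; the fluoro member, 0.20 e. Does the charge on C8 go along with the barrier here?

Among the four members, in three of the five pairs that differ in both, the lower barrier in electronic energy above the separated molecules at ωB97M-V/def2-TZVP//B3LYP-D3(BJ)/def2-SVP in the gas phase goes with the more positive charge on C8 at the transition state, in the other two with the more negative: the two do not go one way together.

On the quinone side, C6 comes next. In rising order of the charge on C6 at the transition state: the methoxy member, -0.17 e; the fluoro member, -0.14 e, and the bromo member, -0.13 e, and the methyl member, -0.13 e, about the same.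

Last come the reaction energies. In the calculation, in rising order of the reaction energy in electronic energy between the separate, relaxed molecules of the two sides at ωB97M-V/def2-TZVP//B3LYP-D3(BJ)/def2-SVP in the gas phase: the fluoro member, -44.6 kcal/mol; the bromo member, -43.3 kcal/mol, and the methyl member, -42.5 kcal/mol, about the same; the methoxy member, -40.1 kcal/mol. Does the reaction energy go along with the barrier here?

Among the four members, in every pair that differs in both, the lower barrier in electronic energy above the separated molecules at ωB97M-V/def2-TZVP//B3LYP-D3(BJ)/def2-SVP in the gas phase goes with the higher reaction energy between the separate, relaxed molecules of the two sides; in one further pair the barrier differs though the reaction energy does not.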